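`O=[C:7]=[CH:4]F.CCOC[CH:9]=[O:2]>>CCOC[C@@H:9]1[C@H:4](F)[C:7](=O)[O:2]1`

`O=[C:7]=[CH:4]Br.CCOC[CH:9]=[O:2]>>CCOC[C@@H:9]1[C@H:4](Br)[C:7](=O)[O:2]1`

The pair shown is made of two reactions of a single class: each time, from left to right as drawn, a [2+2] cycloaddition of a ketene with a carbonyl compound to a beta-lactone.

The single change between the two structures is the halogen on C4: fluorine in the fluoro member, bromine in the bromo member. On the left-hand side of each member stand two molecules. One is a ketene: C4 carries the halogen and one hydrogen and is double-bonded to C7, and C7 is double-bonded to its oxygen. The other, the same in both members, is ethoxyacetaldehyde, whose aldehyde carbon C9 is double-bonded to O2. On the right-hand side stands one molecule, a beta-lactone with a four-membered ring. The ring runs from C4 to C9, on to O2, on to C7 and back to C4. C4-C9 forms between the halogen-bearing ketene carbon and the aldehyde carbon, and C7-O2 forms between the central ketene carbon and the aldehyde oxygen. C4-C7 drops to a single bond, and C9-O2 drops to a single bond. The halogen sits directly on C4, an atom whose bonds change, on both sides: on the left on the terminal ketene carbon, on the right on a ring carbon bonded to C9 and C7.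

The same structures, those optimised at B3LYP-D3(BJ)/def2-SVP, are used at both levels; two reaction energies within 1.0 kcal/mol of each other are too close to call; otherwise the more negative one is named as the lower; right-hand side less left-hand side, taken between the separate, relaxed molecules of the two sides: that is either member's reaction energy; the four reaction energies are electronic energies, computed for the gas phase. The reaction energies at M06-2X/def2-TZVP are -44.5 kcal/mol (the fluoro member) and -35.5 kcal/mol (the bromo member): the fluoro member is lower in reaction energy by 9.0 kcal/mol. For the reaction energy at ωB97M-V/def2-TZVP the calculation returns -45.5 kcal/mol for the fluoro member and -36.6 kcal/mol for the bromo member; the fluoro member's reaction energy is the lower of the two, by 8.9 kcal/mol. Subtracting the fluoro member's reaction energy from the bromo member's gives the energy of a formal exchange: the bromo member's reaction forwards, the fluoro member's backwards. The fluoro member's reaction energy shifts by -1.0 kcal/mol between M06-2X/def2-TZVP and ωB97M-V/def2-TZVP; the bromo member's shifts by -1.1 kcal/mol; the difference between the two changes by 0.1 kcal/mol, from +9.0 kcal/mol to +8.9 kcal/mol. For this class the count runs over 461 pairs, which draw on 357 reactions: signs aside, the median is 1.6 kcal/mol for a reaction energy's shift and 0.3 kcal/mol for a difference's change, and 0.5 kcal/mol bounds the change in eight pairs out of ten; a lower member can be named at M06-2X/def2-TZVP in 388 pairs: at ωB97M-V/def2-TZVP the same member is lower in 384, the other in none, and the call is too close in 4; this pair is one of the pairs counted for the class. If a further pair from the class is to be judged, carry the difference at M06-2X/def2-TZVP over unchanged; eight times out of ten the difference at ωB97M-V/def2-TZVP lies within 0.5 kcal/mol of that; in 384 of the 388 ranked pairs the lower member stays the same; single reaction energies are shifted at least twice as much, 1.6 kcal/mol against 0.3 kcal/mol in the median; agreement between the two settings is counted; the accuracy of either level is a separate matter. The rule, applied to this pair, misses by 0.1 kcal/mol, within the 0.5 kcal/mol allowed; the fluoro member stays the lower member, at M06-2X/def2-TZVP and at ωB97M-V/def2-TZVP.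

How often such an estimate holds was counted on some computed cases of the class; for further cases it may hold less often.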